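`N#Cc1ccc(/[CH:6]=[CH:9]\[O:3][CH2:4][CH:2]=[CH2:7])cc1`

A benzene ring stands directly on C6, and a cyano group stands on that ring para to C6. C6 carries one hydrogen and is joined by a double bond to C9, which also carries one hydrogen and is bonded to the oxygen O3. This double bond is drawn (Z), with the ring on C6 and O3 on C9 cis to each other. On its other side O3 is bonded to the methylene carbon C4. C4 is joined to C2, which carries one hydrogen, and C2 is joined by a double bond to the terminal methylene carbon C7. In the reactant, `N#Cc1ccc(/[CH:6]=[CH:9]\[O:3][CH2:4][CH:2]=[CH2:7])cc1`, the reacting atoms therefore run as one unbranched chain: C6, C9, O3, C4, C2, C7. Apart from the ring on C6, the only substituents on this chain are hydrogens.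

In one step, C6-C7 forms, joining the two ends of the chain, and O3-C4 breaks. At the transition state these atoms make up a ring of six atoms with a chair shape. In the same step, C9-O3 rises to a double bond and C4-C2 rises to a double bond, while C6-C9 drops to a single bond and C2-C7 drops to a single bond.

The product is `N#Cc1ccc([C@H:6]([CH2:7][CH:2]=[CH2:4])[CH:9]=[O:3])cc1`. C9 is now an aldehyde carbon, keeping its hydrogen, and O3 is its carbonyl oxygen, bonded to C9 alone. C6 is a saturated carbon that bears four different groups: its hydrogen, the benzene ring, the aldehyde carbon C9 and the methylene carbon C7. It is drawn with a defined configuration. C7 links C6 to C2, and C2 is joined by a double bond to C4, which is now the terminal methylene carbon. The benzene ring keeps its place on C6, and the cyano group keeps its place para to C6.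

As drawn, this reaction is a Claisen-type [3,3]-sigmatropic rearrangement of an allyl vinyl or allyl aryl ether, sulfide or amine; a card of that class is counted over 51 such reactions that we have computed ourselves, each with a path that joins its two ends; all of them are computed here along the path that passes through a chair-shaped saddle point, start from a 1-substituted allyl vinyl ether, and vary in the (Z) group on the end carbon of the vinyl part. A barrier counts from the minimum at the reactant end of the path; all energies are electronic, at ωB97M-V/def2-TZVP//B3LYP-D3(BJ)/def2-SVP in the gas phase. Eight of ten barriers of the card lie between 29.6 kcal/mol and 32.0 kcal/mol; the median is 31.1 kcal/mol. With each member left out in turn, the median of the others misses its barrier by 0.8 kcal/mol on the mean and comes within two kcal/mol for 94% of them. Made without this reaction, the estimate is 31.1 kcal/mol. Computed for this reaction itself, the barrier is 31.7 kcal/mol. That lies inside the span of the card's middle eight tenths. The estimate missed by 0.6 kcal/mol, too low; that is about as large as the card's mean error of 0.8 kcal/mol. At the saddle point, for C6-C7 eight of ten of the card's reactions have 2.38 Å to 2.48 Å, the card estimates 2.42 Å, and the calculation gives 2.47 Å; for O3-C4 eight of ten of the card's reactions have 1.93 Å to 2.01 Å, the card estimates 1.98 Å, and the calculation gives 2.01 Å. By how far its bonds have changed, this is a central transition state.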